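Start with the ring in `C[C@H:3]1[CH:1]=[C:9](C(C)(C)C)[CH2:7][S:2]1(=O)=O`. The ring has five atoms. Going round it, we meet S2, which carries two oxygens, then C3, C1, C9 and C7. C3 stands next to sulfur and bears a methyl group and one hydrogen. C7 stands on the other side of sulfur and is a plain methylene with two hydrogens. C9 bears the tert-butyl group and C1 has one hydrogen, and the ring double bond runs between these two atoms. The two bonds to sulfur are unalike as drawn: C3-S2 ends at a carbon with a methyl group, C7-S2 at a carbon with none.

Both paths break the same two bonds, C3-S2 and C7-S2, and sulfur dioxide, `O=S=O`, leaves. C1-C9 drops to a single bond, while C3-C1 and C9-C7 each rise to a double bond. C7 has two hydrogens, so only the C3 end can give two alkene geometries. The paths differ in the alkene that comes out: the Z-alkene path ends in `C=C(/C=C\C)C(C)(C)C`, the E-alkene path in `C=C(/C=C/C)C(C)(C)C`.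

From these drawings the forecaster reasoned that the methyl group on C3 would swing one of two ways as the ring opens. An outward swing would give the E-alkene; an inward swing would give the Z-alkene. The forecaster thought that the inward swing would drive the methyl toward the hydrogens on C7 and toward the region near the tert-butyl group. It argued that the outward swing would carry the methyl into open space. The forecaster assumed that the electronic demands of the two swings would be identical. The forecaster expected that the E-alkene path would have the lower barrier, and it expected a clear gap between the two.

A word on the energies. Unless something else is named, an energy here is an electronic energy at ωB97M-V/def2-TZVP on geometries from B3LYP-D3(BJ)/def2-SVP in the gas phase, and a barrier is counted from the reactant at its lowest located minimum. Now the two barriers. The blind forecast that the E-alkene path would have the lower barrier holds: the barrier in electronic energy above the reactant at its lowest located minimum at ωB97M-V/def2-TZVP//B3LYP-D3(BJ)/def2-SVP in the gas phase on the Z-alkene path, 40.1 kcal/mol, is higher than that on the E-alkene path, 34.4 kcal/mol. The blind forecast of 3.0 kcal/mol for the gap by which the E-alkene path would lie below the other, both barriers taken in electronic energy above the reactant at its lowest located minimum at ωB97M-V/def2-TZVP//B3LYP-D3(BJ)/def2-SVP in the gas phase, came out 2.7 kcal/mol too small.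

Set side by side, the barrier in electronic energy above the reactant at its lowest located minimum at ωB97M-V/def2-TZVP//B3LYP-D3(BJ)/def2-SVP in the gas phase of the Z-alkene path lies 5.7 kcal/mol above that of the E-alkene path. The E-alkene path is favoured over the Z-alkene path, of the paths computed. A second pair of barriers stands beside these. The barrier in electronic energy above the reactant at its lowest located minimum at B3LYP-D3(BJ)/def2-SVP in the gas phase on the E-alkene path, 20.5 kcal/mol, is lower than that on the Z-alkene path, 24.4 kcal/mol. What about the overall energy of the two reactions? The reaction energy in electronic energy between the separate, relaxed molecules of the two sides at ωB97M-V/def2-TZVP//B3LYP-D3(BJ)/def2-SVP in the gas phase on the E-alkene path, 21.6 kcal/mol, and that on the Z-alkene path, 22.5 kcal/mol, are about the same.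

With the energies in place, the question moves to the saddle points themselves. Take the bonds to sulfur path by path. The Z-alkene path has 2.50 Å for C3-S2 and 2.24 Å for C7-S2 at the Z-alkene transition state. The E-alkene path has 2.44 Å for C3-S2 and 2.14 Å for C7-S2 at the E-alkene transition state. Bond changes come next, and the bond orders are of Wiberg's kind, in the IAO basis, at B3LYP-D3(BJ)/def2-SVP. The transition state is central in both paths. Now the breaking bond at the methyl end. The share of its change in bond order that C3-S2 has made at the E-alkene transition state, 62%, and that at the Z-alkene transition state, 66%, are about the same. At the methylene end, the share of its change in bond order that C7-S2 has made at the E-alkene transition state, 44%, is smaller than that at the Z-alkene transition state, 53%. For the length of that same bond, C7-S2 at the E-alkene transition state, 2.14 Å, is shorter than that bond at the Z-alkene transition state, 2.24 Å.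

Does the C3-S2 distance at the transition state go along with the barrier here?

In this pair the lower barrier in electronic energy above the reactant at its lowest located minimum at ωB97M-V/def2-TZVP//B3LYP-D3(BJ)/def2-SVP in the gas phase goes with the shorter C3-S2 distance at the transition state.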